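`[Pd:6](<-[P:1](C1CCCCC1)(C1CCCCC1)c1c(-c2c(cccc2OC)OC)cccc1)([C@@H:4]([CH2:3]c1ccc(/N=C2\C=CC(=O)O2)cc1Cl)C(=O)OC)[Cl:5]`

What sits next to Pd6 before H3 moves? Here is the step you are asking about: `[Pd:6](<-[P:1](C1CCCCC1)(C1CCCCC1)c1c(-c2c(cccc2OC)OC)cccc1)([C@@H:4]([CH2:3]c1ccc(/N=C2\C=CC(=O)O2)cc1Cl)C(=O)OC)[Cl:5]>>[PdH:6]<-1(<-[P:1](c2ccccc2-c2c(OC)cccc2OC)(C2CCCCC2)C2CCCCC2)([Cl:5])<-[CH:3](c2ccc(cc2Cl)/N=C2\C=CC(O2)=O)=[CH:4]1C(=O)OC` The ligands on Pd6 at the start include a dimethoxybiphenylyl dicyclohexylphosphine and chloride. C4 also sits on Pd6 and carries a methyl ester, and its neighbour C3 carries an aryl ring with a chlorine on it. OrbMol v2 (a neural network potential) supplied energies and structures. Arrows in the drawing mark atoms through which ligands lend electrons to the metal, and neighbouring carbons with arrows are held side-on as one unit. It is not drawn, but at the start H3 and C3 are already held by Pd6, an agostic contact. The step is a beta-hydride elimination at palladium. As drawn, Pd6-H3 forms, and C3-H3 breaks; C3 joins Pd6 as part of the bound alkene. The bound alkene ends with its two groups on one side of the double bond. This is one step of the cycle, from a complex taken as formed. On Pd6, C4 lies opposite P1 at the start and the former H3 opposite Cl5 at the end, and no rearranged form was computed.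

The forecaster, who saw the drawing, the kind of step and a note on the starting form but no number, reasoned that the start was already a side-on complex with C3-H3 leaning on the metal, so no costly rotation or ligand loss stood in the way and H3 had only to slide from C3 onto Pd6. It judged chloride a weak partner opposite that site, one that did not fight the incoming hydride, while the large phosphine sat opposite C4. It thought the ester on C4 weakened the metal-carbon bond, and that the aryl ring on C3, though withdrawing, helped by conjugating with the new double bond. Against that, it reckoned that the agostic minimum was well stabilised and, mistakenly, that the crowded alkene had to rotate into the coordination plane beside the phosphine, which in its view kept the barrier small but not negligible; in fact the agostic start already holds C3 and C4 roughly in that plane, with C4 opposite the phosphine. It pictured a late saddle, with Pd6-H3 almost a true hydride and C3-H3 substantially stretched.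

Now the calculation, taking the moving hydrogen first. C3-H3 moves from 1.25 Å in the starting form to 1.66 Å at the top of the barrier. For C3-H3 at the saddle point the guess came to 1.50 Å, 0.16 Å too short. Pd6-H3 is 1.55 Å at the top of the barrier and 1.53 Å in the final form. The forecast of 1.64 Å for Pd6-H3 at the transition state ended up 0.09 Å too long. The rest of the frame follows. In the starting form Pd6-C3 is 2.25 Å, at the top of the barrier 2.24 Å. Pd6-C4 stands at 2.15 Å at the top of the barrier, against 2.06 Å in the starting form and 2.25 Å in the final form. C4-C3 is 1.48 Å in the starting form, 1.41 Å at the top of the barrier and 1.37 Å in the final form. At the top of the barrier Pd6-P1 comes to 2.29 Å; it is 2.33 Å in the starting form and 2.26 Å in the final form. Pd6-Cl5 moves from 2.33 Å through 2.38 Å at the top of the barrier to 2.41 Å.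

The energies come at the end. OrbMol v2 aims to copy ωB97M-V/def2-TZVPD; a small network taught at this level on like steps corrected the electronic energies. Electronic energies hold no zero-point energy, and a hydrogen moves in this step. Gas-phase electronic energy is meant, counted from the starting minimum. The hydrogen crosses a barrier of 1.9 kcal/mol. A single initial conformer lies behind the barrier. The guess for the barrier, 6.0 kcal/mol, came out 4.1 kcal/mol too high. End minus start comes to 0.1 kcal/mol, and the two count as level. In one direction, forward or back, the barrier lies near the method's error.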